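The question: which bonds change in `O=[N+]([O-])c1cccc([C@:3]2(C(F)(F)F)[CH2:9][C:1](=O)[O:7]2)c1>>O=[C:1]=[CH2:9].O=[N+]([O-])c1cccc([C:3](C(F)(F)F)=[O:7])c1`, and how high is the barrier of this step?

Two bonds have to break, C9-C3 and O7-C1, and no bond forms between atoms that were apart. The other two bonds of the ring stay between the same atoms: C9-C1 rises to a double bond, and C3-O7 rises to a double bond.

The reactant, `O=[C:1]1[CH2:9][C@:3](c2cccc([N+](=O)[O-])c2)(C(F)(F)F)[O:7]1`, is a lactone with a four-membered ring, which reads around as C1, C9, C3, O7 and back to C1. C1 is the carbonyl carbon; its exocyclic oxygen stands outside the ring and keeps its double bond in the product. C9 is a methylene carbon between C1 and C3, and it keeps its two hydrogens. C3 is a stereocentre with four single bonds: to C9, to O7, to the trifluoromethyl group and to a phenyl ring that carries a nitro group in the meta position. O7 is the ring oxygen, joined by single bonds to C1 and C3.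

The two bonds that break lie opposite each other in the ring, so the ring comes apart into two parts, each holding two ring atoms. C1 and C9 leave as ketene, `[CH2:9]=[C:1]=O`, in which C1 has two double bonds, one to C9 and one to the exocyclic oxygen. C3 and O7 leave as the ketone `[O:7]=[C:3](c1cccc([N+](=O)[O-])c1)C(F)(F)F`. There C3 has three neighbours, so the stereocentre is gone, and neither product has one. The trifluoromethyl group, the phenyl ring and the nitro group stay where they are, and none of their bonds changes. Four ring bonds in the reactant thus become two double bonds in the products, and one molecule becomes two.

What remains is the height of the barrier for this cleavage.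

Each number in a solvent rests on single points at the gas-phase geometries, in electronic energy at B3LYP-D3(BJ)/def2-SVP, and is set against the gas phase; the barrier is counted from the minimum at the reactant end of the path; up to 0.5 kcal/mol counts as about the same. For the cleavage of this ring the calculation gives a barrier of 53.0 kcal/mol in the gas phase. In acetonitrile the conductor-like model raises the barrier by 1.9 kcal/mol and SMD raises it by 2.6 kcal/mol. In toluene the conductor-like model raises the barrier by 1.0 kcal/mol and SMD raises it by 1.3 kcal/mol. Acetonitrile leaves the barrier 0.9 kcal/mol above where toluene leaves it, both in the conductor-like model. The charges are IAO charges. The labelled atoms are C1, C9, C3 and O7, that is the carbonyl carbon, the methylene carbon, the carbon bearing the trifluoromethyl group and the oxygen between C1 and C3, and at them C9-C3 and O7-C1 break and C9-C1 and C3-O7 rise to double bonds. The labelled atoms bear 0.28 e more charge, whatever its sign, at the transition state than at the reactant end of the path. In every 100 steps computed alike whose labelled atoms bear over 0.10 e more charge, signs aside, at the transition state, acetonitrile in the conductor-like model lowers the barrier in 62, raises it in 17 and leaves it about the same in 21: this step belongs to the 17 with the higher barrier; in SMD acetonitrile raises this step's barrier.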